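`[H]/N=C\[CH:2]=[N:5]\[H].[H]/N=[CH:4]\[NH2:7]`

How high is the barrier for the step in which two hydrogens cross a ring of six atoms, and how far does that number differ from one level of theory to another?

The ring in which the bonds change holds six reacting atoms at the saddle point, C2, N5, H7, N7, C4 and H4, and the reaction as drawn is `[H]/N=C\[CH:2]=[N:5]\[H].[H]/N=[CH:4]\[NH2:7]>>[H]/N=C\[CH2:2][NH2:5].N=[C:4]=[NH:7]`. Let us walk around those atoms. In `[H]/N=[CH:4]\[NH2:7]`, C4 carries H4 and N7 carries H7. In `[H]/N=C\[CH:2]=[N:5]\[H]`, C2 and N5 share a double bond. Both hydrogens leave the one molecule and arrive at the two ends of that double bond in the other. H4-C2 forms and H7-N5 forms, which makes two new bonds, while C4-H4 and N7-H7 break. C2-N5 drops to a single bond, and N7-C4 rises to a double bond. What comes out is `[H]/N=C\CN` and `N=C=N`.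

The structures tell us which bonds change, and they leave two questions open. How much energy does it take to reach this saddle point from the two molecules? Where do the products lie against the starting pair? A third question comes with them: how large is the shift in each number from level to level?

The saddle point and the minima on both sides were optimised at B3LYP-D3(BJ)/def2-SVP, and every other level here is a single point on those geometries. Energies are given in electronic energy at B3LYP-D3(BJ)/def2-SVP in the gas phase, unless something else is named, and a barrier is counted from the separated molecules. Reaching the saddle point costs a barrier in electronic energy above the separated molecules at B3LYP-D3(BJ)/def2-SVP in the gas phase that comes to 36.1 kcal/mol. The step as a whole comes with a reaction energy in electronic energy between the separate, relaxed molecules of the two sides at B3LYP-D3(BJ)/def2-SVP in the gas phase that comes to -2.4 kcal/mol.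

Now take the closest name, B3LYP/def2-SVP, which is the geometry's own level with the dispersion term left out. That single point has a barrier in electronic energy above the separated molecules at B3LYP/def2-SVP//B3LYP-D3(BJ)/def2-SVP in the gas phase that comes to 40.9 kcal/mol. The dispersion term has a number of its own: at B3LYP-D3(BJ)/def2-SVP, in electronic energy, the D3(BJ) dispersion term lowers the barrier, counted from the separated molecules, by 4.8 kcal/mol. For the two sides of the reaction, the same single point yields a reaction energy in electronic energy between the separate, relaxed molecules of the two sides at B3LYP/def2-SVP//B3LYP-D3(BJ)/def2-SVP in the gas phase that comes to -2.4 kcal/mol.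

Two further names remain, each on those same geometries. The calculation with the first of them has a barrier in electronic energy above the separated molecules at M06-2X/def2-TZVP//B3LYP-D3(BJ)/def2-SVP in the gas phase that comes to 44.5 kcal/mol. How large is the shift? Set against B3LYP-D3(BJ)/def2-SVP, M06-2X/def2-TZVP//B3LYP-D3(BJ)/def2-SVP raises the barrier, counted from the separated molecules, by 8.4 kcal/mol, both in electronic energy in the gas phase. The two sides of the reaction stand at a reaction energy in electronic energy between the separate, relaxed molecules of the two sides at M06-2X/def2-TZVP//B3LYP-D3(BJ)/def2-SVP in the gas phase that comes to -4.8 kcal/mol.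

The last single point brings a barrier in electronic energy above the separated molecules at ωB97M-V/def2-TZVP//B3LYP-D3(BJ)/def2-SVP in the gas phase that comes to 46.1 kcal/mol. Its two sides of the reaction come with a reaction energy in electronic energy between the separate, relaxed molecules of the two sides at ωB97M-V/def2-TZVP//B3LYP-D3(BJ)/def2-SVP in the gas phase that comes to -3.4 kcal/mol. And its shift? Set against B3LYP-D3(BJ)/def2-SVP, ωB97M-V/def2-TZVP//B3LYP-D3(BJ)/def2-SVP raises the barrier, counted from the separated molecules, by 10.0 kcal/mol, both in electronic energy in the gas phase.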